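Here is our step on the board today: `CC(=O)[CH:1]=[N+:2]=[N-:9].C[C:4]#[C:8]C=O>>CC(=O)[C@H:1]1[N:2]=[N:9][C:4](C)=[C:8]1C=O`. On seeing it, the forecaster thought of the acetyl group on C1 and the formyl group on C8. The acetyl group should draw electron density from C1 and leave the diazo carbon less nucleophilic. The formyl group should make the alkyne electron poor, with C4 carrying the larger positive character.

The step drawn here, read from left to right, is a 1,3-dipolar cycloaddition of a diazo compound to an alkyne. Partner A is `CC(=O)[CH:1]=[N+:2]=[N-:9]`, which bears C1, N2 and N9, and partner B is `C[C:4]#[C:8]C=O`, which bears C4 and C8.

What can you read off the drawing? Follow the labels with me. C1 carries a hydrogen and the acetyl group, C1 is joined to N2, N2 is joined to N9, and N9 is the terminal nitrogen. On the other molecule, C4 carries the methyl group and C8 carries the formyl group. Two bonds form, C1-C8 and N9-C4, and a ring of five atoms closes: C1, N2, N9, C4 and C8.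

What did the forecaster make of that pairing? The forecaster reasoned that this path puts C1 onto the less electrophilic alkyne carbon. It reasoned that the orbital match would be weaker than in the other pairing. Both partners should be rather electron poor. The forecaster concluded that the acetyl group and the weak match would both push the barrier up.

And the two forming bonds? The forecaster argued that C1 is the softer and more polarizable terminus. It reasoned that the conjugating formyl group on C8 would help that carbon-carbon contact. N9 was thought to be the harder and more electronegative end. C1-C8 should then be noticeably shorter than N9-C4 at the transition state.

Where on the path should that transition state sit? The forecaster judged that such a mismatched and sluggish pair would give a transition state in the central region.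

Now turn to the calculation, and take its setting with you: the setting, unless another is named: electronic energy, PBE0-D3(BJ)/def2-TZVP//B3LYP-D3(BJ)/def2-SVP, the gas phase, with a barrier measured from the complex of the two partners. Along the path the bonds change in one stage. Over the whole step the calculation finds a reaction energy of -43.5 kcal/mol in electronic energy between the minima at the two ends of the path at PBE0-D3(BJ)/def2-TZVP//B3LYP-D3(BJ)/def2-SVP in the gas phase.

How high is the climb? The computed path has a barrier that comes to 22.4 kcal/mol in electronic energy above the complex of the two partners at PBE0-D3(BJ)/def2-TZVP//B3LYP-D3(BJ)/def2-SVP in the gas phase. The blind forecast of 22.0 kcal/mol for the barrier in electronic energy above the complex of the two partners at PBE0-D3(BJ)/def2-TZVP//B3LYP-D3(BJ)/def2-SVP in the gas phase came out 0.4 kcal/mol too low, which counts as a hit.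

Next, look at the saddle point itself. The optimised structure has C1-C8 at 2.19 Å at the transition state. The forecast of 2.25 Å for C1-C8 came out 0.06 Å too long, which counts as a hit. The other new contact stands with N9-C4 at 2.27 Å. The forecast of 2.50 Å for N9-C4 came out 0.23 Å too long. For comparison, the path arrives at C1-C8 at 1.49 Å at the product end of the path and N9-C4 at 1.43 Å.

How far have the bonds come at the saddle point? Bond orders are Wiberg bond orders in the IAO basis and charges are IAO charges, at B3LYP-D3(BJ)/def2-SVP. The two new contacts show C1-C8 with a bond order of 0.33 at the transition state and N9-C4 with a bond order of 0.28. The bonds of the two partners stand with C1-N2 with a bond order of 1.26, C8-C4 with a bond order of 2.33 and N2-N9 with a bond order of 2.32. Charge moves between the molecules as well: partner A has given up 0.10 e of charge at the transition state, and partner B has taken up 0.10 e of charge at the transition state. Now measure the progress for yourself: C1-C8 has covered 33% of the way to its product bond order at the transition state, and N9-C4 has covered 25% of the way to its product bond order. The two forming bonds have made 29% of their change in bond order on average. As for the position on the path, the blind forecast that the transition state would be central does not hold: this is an early transition state.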